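`C/[CH:9]=[CH:3]/[CH:5]=[CH2:7].O=C/[CH:6]=[CH:8]/Cl`

Bonds to make: C7-C6 forms and C9-C8 forms. Nothing breaks outright. Of the double bonds as drawn, C7-C5 drops to a single bond, C3-C9 drops to a single bond, C6-C8 drops to a single bond, and C5-C3 rises to a double bond.

The players are the diene `C=C/C=C/C`, with labels `C/[CH:9]=[CH:3]/[CH:5]=[CH2:7]`, and the chloro-substituted enal `O=C/C=C/Cl`, with labels `O=C/[CH:6]=[CH:8]/Cl`. C9 carries the methyl group, C7 is the methylene end. On the other molecule C6 carries the aldehyde group and C8 carries the chlorine. The product `C[C@H]1C=CC[C@H](C=O)[C@H]1Cl` is a cyclohexene with methyl, chlorine and aldehyde on three neighbouring ring carbons.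

At the saddle point the reacting atoms form a ring of six atoms; the approach is exo and the diene is s-cis. Geometry and frequencies come from B3LYP-D3(BJ)/def2-SVP in the gas phase; every other level is a single point on the structures optimised there.

Open questions for my later self. How high is the barrier at the geometry's own level? What does each of the other levels make of the same step? How far does each stand from the geometry's own level, and in which direction?

Convention before any energy: unless something else is named, an energy here is an electronic energy at B3LYP-D3(BJ)/def2-SVP in the gas phase, and a barrier is counted from the separated molecules.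

For the climb to the saddle point, the barrier in electronic energy above the separated molecules in the gas phase, always with the saddle point and the minima on both sides as optimised at B3LYP-D3(BJ)/def2-SVP, comes to 11.2 kcal/mol at B3LYP-D3(BJ)/def2-SVP, 22.6 kcal/mol at B3LYP/def2-SVP, 13.4 kcal/mol at M06-2X/6-31G(d) and 9.5 kcal/mol at PBE0-D3(BJ)/def2-SVP.

Now the energy of the whole step, taking the levels in the same order. The geometry's own level has a reaction energy of -44.0 kcal/mol in electronic energy between the separate, relaxed molecules of the two sides at B3LYP-D3(BJ)/def2-SVP in the gas phase. Next comes a reaction energy of -33.4 kcal/mol in electronic energy between the separate, relaxed molecules of the two sides at B3LYP/def2-SVP//B3LYP-D3(BJ)/def2-SVP in the gas phase. The third level yields a reaction energy of -50.1 kcal/mol in electronic energy between the separate, relaxed molecules of the two sides at M06-2X/6-31G(d)//B3LYP-D3(BJ)/def2-SVP in the gas phase. The fourth entry is a reaction energy of -53.7 kcal/mol in electronic energy between the separate, relaxed molecules of the two sides at PBE0-D3(BJ)/def2-SVP//B3LYP-D3(BJ)/def2-SVP in the gas phase.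

Then the shifts of the barrier, one level at a time. Set against B3LYP-D3(BJ)/def2-SVP, B3LYP/def2-SVP//B3LYP-D3(BJ)/def2-SVP raises the barrier, counted from the separated molecules, by 11.4 kcal/mol, both in electronic energy in the gas phase. Set against B3LYP-D3(BJ)/def2-SVP, M06-2X/6-31G(d)//B3LYP-D3(BJ)/def2-SVP raises the barrier, counted from the separated molecules, by 2.2 kcal/mol, both in electronic energy in the gas phase. Set against B3LYP-D3(BJ)/def2-SVP, PBE0-D3(BJ)/def2-SVP//B3LYP-D3(BJ)/def2-SVP lowers the barrier, counted from the separated molecules, by 1.7 kcal/mol, both in electronic energy in the gas phase.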